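Look at the groups on the two ends of the alkene double bond in `[N-:1]=[N+:4]=[O:3].CC(C)O[CH:5]=[C:8](C)C>>CC(C)O[C@H:5]1[N:1]=[N:4][O:3][C:8]1(C)C`. The step drawn here, read from left to right, is a 1,3-dipolar cycloaddition of nitrous oxide to an alkene.

On the left of the arrow you have two molecules. One is a chain of three atoms, N1, N4 and O3, with a negative formal charge drawn on N1 and a positive one on N4. The other is the alkene, with its double bond between C5 and C8. What does C5 carry? An isopropoxy group, attached through its oxygen, and one hydrogen. And C8? Two methyl groups and no hydrogen.

On the right of the arrow you have one molecule, and it contains a ring of five atoms: two carbons, two nitrogens and one oxygen. Which bonds are new? O3-C8 forms, joining the oxygen end of the chain to the carbon with the two methyl groups. N1-C5 forms, joining the nitrogen end of the chain to the carbon with the isopropoxy group. What has gone from the left side? C8-C5 drops to a single bond, and O3-N4 drops to a single bond. The two formal charges are gone from the drawing as well. Now look at C5 on the right: it is drawn with a defined configuration.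

For both reaction energies the reactant side's energy is taken off the product side's: a difference between the separate, relaxed molecules of the two sides; geometries, harmonic frequencies and energies are all computed at B3LYP-D3(BJ)/def2-SVP in the gas phase; throughout this class two molecules become one. The correction of this step is +3.2 kcal/mol: its reaction energy is -8.8 kcal/mol in electronic energy and -5.6 kcal/mol with zero-point energy. The correction is a change in zero-point energy, the energy that every vibration keeps even at absolute zero: where two molecules join, part of their translation and rotation turns into new vibrations, which add to the product side's zero-point energy. Taking every class together, over 22,029 computed steps in which two molecules become one, none larger than 28 non-hydrogen atoms, the middle one of the corrections is +4.5 kcal/mol; four in five stay between +3.4 kcal/mol and +5.6 kcal/mol; without a class to go by, the estimate is the electronic reaction energy plus 4.5 kcal/mol, give or take 1.1 kcal/mol. That margin comes from the classes counted, most of them cycloadditions, and holds less often outside them. Narrowed to this class (152 counted steps) the median correction is +3.0 kcal/mol and four in five fall between +2.5 kcal/mol and +3.4 kcal/mol; this step's own correction lies inside that range. For a further step of the class: add 3.0 kcal/mol to its electronic reaction energy to obtain the one with zero-point energy; margin 0.5 kcal/mol, that range's farthest reach from its median; the margins told here describe the correction's spread, not the reaction energy's accuracy. Worked on this step, the rule by the count of molecules gives -4.3 kcal/mol; computed: -5.6 kcal/mol; 1.3 kcal/mol apart, outside the count's margin of 1.1 kcal/mol. By the class's rule the estimate is -8.8 kcal/mol plus 3.0 kcal/mol, or -5.8 kcal/mol: a gap of 0.2 kcal/mol to the computed -5.6 kcal/mol, inside that rule's margin of 0.5 kcal/mol; here the class's rule comes nearer.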